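We begin with the drawn structures: `CC(C)=CCc1cc2c(c3c1[C@@H]1C[C@H](C3=O)[C@@H]1C)OC(C)(C)[C@H]([OH:4])C2=O.CN(C)c1cc[n+:2]([C:8](C)=O)cc1.CC(C)C(=O)[O-:3]>>CC(C)=CCc1cc2c(c3c1[C@@H]1C[C@H](C3=O)[C@@H]1C)OC(C)(C)[C@H]([O:4][C:8](C)=O)C2=O.CC(C)C(=O)[OH:3].CN(C)c1cc[n:2]cc1`. The step is an acyl transfer from an acyl pyridinium ion to an alcohol, with a carboxylate taking the proton.

Let us go through the left side of the arrow. In the substrate, the carbon bearing O4 stands between a ketone carbonyl and a carbon with two methyl groups, and O4 carries H4. In the acetyl dimethylaminopyridinium, the acetyl carbon C8 sits on the ring nitrogen N2, which bears the formal positive charge, and a dimethylamino group stands on the ring carbon opposite N2. The isobutyrate bears the formal negative charge on O3. Comparing the two sides of the arrow, O4-C8 forms and H4-O3 forms, while C8-N2 breaks and O4-H4 breaks.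

The forecaster had the structures, the changing bonds, the method and the questions, and no number. The forecaster pictured a tight contact ion pair in the gas phase, with the carboxylate against the cation. It reasoned that charge attraction should stabilise that arrangement strongly, and that the transition state should give part of it up. The forecaster argued that C8 should be highly electrophilic, and that the charge neutralization should be very favorable. It judged that the neighbouring gem-dimethyl carbon and the adjacent ketone should raise the barrier only moderately.

For the proton, the forecaster reasoned that the carboxylate should be a much stronger base than the alcohol in the gas phase. It expected H4 to stand close to O3 at the saddle. The forecaster reasoned that the aminopyridine should be a good leaving group, and it expected C8-N2 to be stretched well beyond its length in the reactant.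

Now to the calculation. Both geometries and energies rest on a neural network potential, OrbMol v2. The potential was built to copy ωB97M-V/def2-TZVPD. Every electronic energy holds a correction from a small network trained on related steps at the potential's target DFT level. Barriers count from the path's first minimum, in gas-phase electronic energy; at the reactant end the molecules lie together as a single complex.

How high does the step stand? The climb comes out as a 16.7 kcal/mol barrier. The blind guess of 12.0 kcal/mol for the barrier lay 4.7 kcal/mol too low. For the step overall we write down a reaction energy that comes to -2.2 kcal/mol, between the minima at either end, the products lying together as one complex. The start is one located arrangement of the partners, in one conformer, which need not be the lowest.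

Next we turn to the geometry. The bond orders are Wiberg values, from GFN2-xTB. Let us take the proton. On the board go O4-H4 at 1.02 Å in the path's first minimum and O4-H4 at 1.41 Å in the transition structure. Beside them we write O4-H4 with a bond order of 0.20 and H4-O3 with a bond order of 0.64. On the O3 side we add H4-O3 at 0.98 Å at the end of the path and H4-O3 at 1.07 Å at the saddle point. The forecast of 1.10 Å for H4-O3 came out 0.03 Å too long.

Now the carbon C8. Toward the alcohol oxygen we note O4-C8 at 1.37 Å at the path's product end and O4-C8 at 1.91 Å at the saddle point. The bond orders around C8 give us O4-C8 with a bond order of 0.37 and C8-N2 with a bond order of 0.80. We finish with the ring nitrogen, where we find a C8-N2 separation of 1.45 Å at the reactant end of the path and C8-N2 at 1.54 Å in the transition state. The guess of 1.80 Å for C8-N2 came out 0.26 Å too long. Zero-point energy is left out of the electronic energies, while a hydrogen moves in this step. The path ends with the pyridine off the carbon, and a shallow adduct in between cannot be ruled out at the reference level.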